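`C[C:5](C)=[CH2:10].C[C:2](=[O:7])[O:1][OH:6]>>C[C:5]1(C)[CH2:10][O:6]1.C[C:2]([OH:7])=[O:1]`

`CS[C:5](C)=[CH2:10].C[C:2](=[O:7])[O:1][OH:6]>>CS[C@:5]1(C)[CH2:10][O:6]1.C[C:2]([OH:7])=[O:1]`

One class holds both reactions shown: taken from left to right as drawn, either one is an epoxidation of an alkene by a peracid (the Prilezhaev reaction).

The methyl member and the methylthio member share the same peracid on the left-hand side and the same acetic acid on the right-hand side, and the same named atoms carry the change in both. On the left stands an alkene, with its double bond between C5 and the methylene end C10, beside the peracid, in which O6 is bonded to O1 and H6. On the right stands an epoxide, a three-membered ring of C5, C10 and O6, beside acetic acid. The right-hand side has three bonds that the left-hand side lacks: C10-O6 and C5-O6, which close the ring, and H6-O7, the hydroxyl bond of the acid. Two bonds are gone: O6-O1 and O6-H6. C10-C5 drops to a single bond, C2-O7 drops to a single bond, and O1-C2 rises to a double bond.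

The one changed group is on C5. The methyl member has two methyl groups there; in the methylthio member, a methylthio group replaces one of them and is bonded to C5 through its sulfur. On the left-hand side this group sits directly on C5, an alkene carbon whose bonds change. On the right-hand side it sits on C5 again, now a ring carbon bonded to O6.

The reaction energies compared are electronic ones, for the gas phase; structures are not part of the comparison: reactants and products are those optimised at B3LYP-D3(BJ)/def2-SVP for both levels; one definition serves both members: right-hand side less left-hand side, taken between the separate, relaxed molecules of the two sides; lower means further towards the negative; at 1.0 kcal/mol or less apart, two reaction energies are too close to call.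

The reaction energies at B3LYP-D3(BJ)/def2-SVP are -49.0 kcal/mol (the methyl member) and -46.1 kcal/mol (the methylthio member); the difference comes to 2.9 kcal/mol, and the lower value belongs to the methyl member.

Taken at B3LYP-D3(BJ)/def2-TZVP, the reaction energy is -46.4 kcal/mol in the methyl member's case and -42.8 kcal/mol in the methylthio member's: the methyl member is lower in reaction energy by 3.6 kcal/mol.

On paper, the methylthio member's reaction forwards and the methyl member's backwards add up to an exchange, whose energy is the methylthio member's reaction energy less the methyl member's.

The methyl member's reaction energy shifts by +2.6 kcal/mol between B3LYP-D3(BJ)/def2-SVP and B3LYP-D3(BJ)/def2-TZVP; the methylthio member's shifts by +3.3 kcal/mol; the difference between the two changes by 0.7 kcal/mol, from +2.9 kcal/mol to +3.6 kcal/mol.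

Within the class (756 counted pairs from 492 reactions), this change of level shifts a reaction energy by 2.8 kcal/mol and the difference within a pair by 0.2 kcal/mol, median sizes; in eight pairs out of ten the difference changes by at most 0.5 kcal/mol; ranking is possible at B3LYP-D3(BJ)/def2-SVP for 418 pairs: at B3LYP-D3(BJ)/def2-TZVP the ranking comes out the same in 401, opposite in none, too close to call in 17; the pairs counted for the class include this pair.

If a further pair from the class is to be judged, take the difference as it stands at B3LYP-D3(BJ)/def2-SVP and use that value at B3LYP-D3(BJ)/def2-TZVP: eight pairs out of ten stay within 0.5 kcal/mol; the lower member stays the lower in 401 of 418 pairs that can be ranked; single reaction energies are shifted at least twice as much, 2.8 kcal/mol against 0.2 kcal/mol in the median; whether either level is right in itself, these counts do not say.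

This pair: a change of 0.7 kcal/mol in the difference, outside the 0.5 kcal/mol that covers eight pairs in ten; at B3LYP-D3(BJ)/def2-SVP as at B3LYP-D3(BJ)/def2-TZVP, the lower reaction energy belongs to the methyl member.

How often such an estimate holds was counted on some computed cases of the class; for further cases it may hold less often.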